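Start with the groups that sit on the reacting atoms, and read them off this drawing: `COc1cccc([C:9]#[N+:3][N-:7]/[C:5](OC)=[N:1]/C)c1>>COc1cccc(-[c:9]2[n:1](C)[c:5](OC)[n:7][n:3]2)c1`. As drawn, from left to right, this step is a ring closure of an N-imidoyl nitrile imine to a 4H-1,2,4-triazole. What do you find at the two ends of the open chain? At one end stands C9, which carries a phenyl ring with a methoxy group in the meta position. At the other end stands N1, which carries a methyl group. Between these two atoms you walk through N3, N7 and C5. C9 is triple-bonded to N3, and N3 bears the formal positive charge. Its neighbour N7 bears the formal negative charge and has single bonds to N3 and to C5. C5 carries a methoxy group of its own and is double-bonded to N1. Which bond has to form? C9-N1 is the new bond, and it joins the two ends of the chain. And what must happen to the bonds in between? Write the product with alternating bonds and you can read it off. C5-N1 drops to a single bond. N7-C5 rises to a double bond. C9-N3 drops from a triple to a double bond. What is new in the product? It has a five-membered ring of carbon and nitrogen atoms, and the formal charges on N3 and N7 are gone. C9 now bears N1 beside its phenyl ring, and N1 is bonded to C9, C5 and its methyl group. Both barriers count from the reactant at its lowest located minimum, at B3LYP-D3(BJ)/def2-SVP, with geometries and harmonic frequencies of that level, as an ideal gas at 298.15 K and 1 atm; in this class one molecule passes through the saddle point. To reach a free energy of activation the electronic barrier is corrected for zero-point energy, for thermal enthalpy and, through minus the temperature times its change, for entropy. The electronic barrier of this step, 5.6 kcal/mol, becomes 6.1 kcal/mol in free energy: the correction amounts to +0.5 kcal/mol. One molecule keeps its translation and nearly all its rotation: the entropy term alone comes to +1.4 kcal/mol. With 65 of the class's steps counted the median correction is +0.6 kcal/mol; four in five range from 0.0 kcal/mol to +1.2 kcal/mol; the step told here lies inside that range. Add 0.6 kcal/mol to a further step's electronic barrier to estimate its barrier in free energy; of the class's counted steps at least four in five lay within the margin, 0.6 kcal/mol. This step's own sum, 6.2 kcal/mol, misses the computed 6.1 kcal/mol by 0.1 kcal/mol: inside the margin.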